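How high is the barrier for this step? I turn to the drawing.

`[O:7]=[c:6]1[c:1]([c:3]([OH:8])cc(CC(C)C)[nH]1)-[c:11]1[c:9]([O:12][CH3:5])[cH:4]cc[cH:10]1`

The bond C11-C1 is the moving part. It joins a pyridone ring to a benzene ring. The step is the passage of two linked aromatic rings through one plane. I write down what flanks the bond. Next to the axis, C9 bears a methoxy group, C10 bears a hydrogen, C3 bears a hydroxy group and C6 bears a carbonyl oxygen. A branched butyl chain sits away from the axis, on the carbon next to the ring nitrogen. In the flat form C9 lines up with C6, and C10 with C3. The source of both energies and geometries is a neural network potential, OrbMol v2.

The forecaster began with the drawing alone and counted the ortho groups around the moving bond, each small but none trivial. The rings were taken to sit well twisted at the start, with the hydroxyl hydrogen leaning towards the methoxy oxygen or the aryl face and conjugation pulling back a little from perpendicular. In the passage, the forecaster saw the methoxy oxygen pressed against the carbonyl oxygen as the worst contact, with no hydrogen to soften it. The contact between H10 and the hydroxyl oxygen O8 looked milder, though the hydroxyl group was thought likely to turn away and give up any early hydrogen bond at a small cost. The methoxy methyl was expected to stay pointing away from the axis, on the side of C4. Splayed angles at C1 and C11, a stretched inter-ring bond and some buckling seemed likely to bring relief. That relief kept the forecaster's barrier under that of a pair of rings with every ortho position filled.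

Now I open the calculation. Gas-phase electronic energy is meant, measured from the starting form. I get a 21.6 kcal/mol barrier. A single starting conformer lies behind the barrier. The second minimum sits 2.9 kcal/mol above the first. That leaves 18.7 kcal/mol for the reverse step. I check the forecast. For the barrier the forecast stood at 17.0 kcal/mol, 4.6 kcal/mol too low. The potential approximates ωB97M-V/def2-TZVPD.

I look at the geometry next. At the saddle point the twist of one ring against the other comes to 8°; it is about 65° in the first minimum and about 70° in the second minimum. The guess for the twist at the start, 62°, lay about 3° too narrow. At the transition state the torsion C9-C11-C1-C3 comes to 173°. The contacts come after that. At the transition state, where C9 meets C6, O12···O7 is down to 2.53 Å. At the saddle point, where C10 meets C3, H10···O8 is down to 1.99 Å. O12-C9 turns as well on the way. The angle C11-C1-C3 stays at 123° throughout. The passage with C9 facing C3 was not computed.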